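Student: If I take the saddle point for these two ketenes to another level of theory, how far does the barrier change?

Tutor: Start with the drawn structures. One molecule, `CC(C)(C)C=[C:8]=[O:2]`, carries a tert-butyl group on the carbon next to C8, and C8 is the ketene carbon double-bonded to O2. The other, `C[C:5](F)=[C:4]=O`, has a methyl group and a fluorine on C5, and C5 is double-bonded to the ketene carbon C4, which carries its own oxygen. In the product, drawn as `CC(C)(C)/C=[C:8]1\[O:2][C:4](=O)[C@@:5]1(C)F`, C5 is joined to C8 and C4 to O2. These bonds close a four-membered ring of C8, O2, C4 and C5. C5 keeps its methyl group and fluorine, C4 is a carbonyl carbon, and the carbon bearing the tert-butyl group stays double-bonded to C8, outside the ring. Two bonds form, C5-C8 and C4-O2. C5-C4 drops to a single bond, and C8-O2 drops to a single bond.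

As drawn, from left to right, this step is a [2+2] cycloaddition of two ketenes to a 4-alkylidene beta-lactone (the diketene type).

The saddle point and the minima on both sides were optimised at B3LYP-D3(BJ)/def2-SVP, and every other level is a single point on those structures. What barrier does the geometry's own level give? What does each other level give for this saddle point? And by how much does each differ from the geometry's own level?

Unless something else is named, an energy here is an electronic energy at B3LYP-D3(BJ)/def2-SVP in the gas phase, and a barrier is counted from the separated molecules. For this saddle point the calculation arrives at a barrier in electronic energy above the separated molecules at B3LYP-D3(BJ)/def2-SVP in the gas phase that comes to 11.1 kcal/mol. Now the other levels, one name after another. The first single point gives a barrier in electronic energy above the separated molecules at B3LYP/6-31G(d)//B3LYP-D3(BJ)/def2-SVP in the gas phase that comes to 16.0 kcal/mol. The next yields a barrier in electronic energy above the separated molecules at PBE0-D3(BJ)/def2-SVP//B3LYP-D3(BJ)/def2-SVP in the gas phase that comes to 8.8 kcal/mol. Then comes a barrier in electronic energy above the separated molecules at ωB97X-D/def2-SVP//B3LYP-D3(BJ)/def2-SVP in the gas phase that comes to 13.4 kcal/mol. The remaining level gives a barrier in electronic energy above the separated molecules at M06-2X/6-311+G(d,p)//B3LYP-D3(BJ)/def2-SVP in the gas phase that comes to 14.0 kcal/mol.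

Now the two sides of the step, without the saddle point. The calculation finds a reaction energy of -40.2 kcal/mol in electronic energy between the separate, relaxed molecules of the two sides at B3LYP-D3(BJ)/def2-SVP in the gas phase. The single points, in the same sequence, begin with a reaction energy of -37.1 kcal/mol in electronic energy between the separate, relaxed molecules of the two sides at B3LYP/6-31G(d)//B3LYP-D3(BJ)/def2-SVP in the gas phase. Next stands a reaction energy of -47.6 kcal/mol in electronic energy between the separate, relaxed molecules of the two sides at PBE0-D3(BJ)/def2-SVP//B3LYP-D3(BJ)/def2-SVP in the gas phase. Then comes a reaction energy of -45.5 kcal/mol in electronic energy between the separate, relaxed molecules of the two sides at ωB97X-D/def2-SVP//B3LYP-D3(BJ)/def2-SVP in the gas phase. The sequence closes with a reaction energy of -39.4 kcal/mol in electronic energy between the separate, relaxed molecules of the two sides at M06-2X/6-311+G(d,p)//B3LYP-D3(BJ)/def2-SVP in the gas phase.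

That leaves your question itself, taken level by level in the same sequence. To begin, in electronic energy in the gas phase, the change from B3LYP-D3(BJ)/def2-SVP to B3LYP/6-31G(d)//B3LYP-D3(BJ)/def2-SVP raises the barrier, counted from the separated molecules, by 4.9 kcal/mol. Next, in electronic energy in the gas phase, the change from B3LYP-D3(BJ)/def2-SVP to PBE0-D3(BJ)/def2-SVP//B3LYP-D3(BJ)/def2-SVP lowers the barrier, counted from the separated molecules, by 2.2 kcal/mol. Then, in electronic energy in the gas phase, the change from B3LYP-D3(BJ)/def2-SVP to ωB97X-D/def2-SVP//B3LYP-D3(BJ)/def2-SVP raises the barrier, counted from the separated molecules, by 2.3 kcal/mol. Finally, in electronic energy in the gas phase, the change from B3LYP-D3(BJ)/def2-SVP to M06-2X/6-311+G(d,p)//B3LYP-D3(BJ)/def2-SVP raises the barrier, counted from the separated molecules, by 3.0 kcal/mol.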